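`C[C:5]1=[C:7](c2ccccn2)[C@H:3]2CC[C@@H:2]1[C:4]2=[O:6]>>C[C:5]1=[CH:2]CC[CH:3]=[C:7]1c1ccccn1.[C-:4]#[O+:6]`

`C[C:5]1=[C:7](c2cccc(F)c2)[C@@H:3]2CC[C@H:2]1[C:4]2=[O:6]>>C[C:5]1=[CH:2]CC[CH:3]=[C:7]1c1cccc(F)c1.[C-:4]#[O+:6]`

The two reactions drawn here belong to one class: read from left to right, each is a cheletropic loss of carbon monoxide from a cyclic ketone to a diene.

The two structures differ at one position: the group on C7 is a 2-pyridyl ring in the 2-pyridyl member and a 3-fluorophenyl ring in the 3-fluorophenyl member. Each reactant is a bridged bicyclic ketone. Its bridgehead carbons, C2 and C3, are joined by three bridges: the carbonyl carbon C4, which carries O6; the alkene carbons C5 and C7, linked by a double bond; and a pair of methylene groups. C5 carries a methyl group and is bonded to C2, while C7 is bonded to C3. In both reactions C3-C4 and C2-C4 break, and no bond forms between atoms that were unbonded. C4 departs with O6, and C4-O6 is drawn as a triple bond in the small product. In the remaining ring, C3-C7 rises to a double bond, C5-C2 rises to a double bond, and C7-C5 drops to a single bond. The changed group therefore sits on an atom next to C3, one of the two atoms that lose a bond to C4. C7 keeps all three of its neighbours. In the 2-pyridyl member, the ring nitrogen is adjacent to the ring carbon attached to C7. In the 3-fluorophenyl member, the fluorine-bearing ring carbon lies two ring bonds from that attached carbon. The products of each reaction are carbon monoxide and a conjugated cyclohexadiene bearing the methyl group and the aryl ring on neighbouring carbons.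

Both members' barriers are counted from the reactant at its lowest located minimum; electronic energy and the level B3LYP-D3(BJ)/def2-SVP apply to every barrier here; no structure is optimised anew in the solvent model: the geometries are the gas-phase ones; a gap is called only where it is larger than 1.0 kcal/mol.

In the gas phase, the 2-pyridyl member has a barrier of 37.7 kcal/mol and the 3-fluorophenyl member one of 36.5 kcal/mol: the 3-fluorophenyl member has the lower barrier, by 1.2 kcal/mol.

In a conductor-like polarizable continuum model of acetonitrile one finds a barrier of 39.2 kcal/mol for the 2-pyridyl member and of 38.7 kcal/mol for the 3-fluorophenyl member; the gap, 0.5 kcal/mol, is too close to call.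

Set against the gas phase, the conductor-like model of acetonitrile moves the 2-pyridyl member's barrier by +1.5 kcal/mol and the 3-fluorophenyl member's by +2.2 kcal/mol; with its sign, as the 3-fluorophenyl member's barrier less the 2-pyridyl member's, the gap reads -1.2 kcal/mol and then -0.5 kcal/mol: a move of 0.7 kcal/mol.

With 320 pairs of 264 reactions of this class counted, 2.0 kcal/mol is the median size of a barrier's move and 0.3 kcal/mol that of a gap's; eight of ten gaps move by 0.6 kcal/mol or less; counted over the 131 pairs whose gap is called in the gas phase: the same order in the conductor-like model of acetonitrile in 116, the other order in none, too close to call in 15; the count takes in this pair too.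

If a further pair of this class is in question, what the gap is in the gas phase serves as the estimate in the conductor-like model of acetonitrile, and eight of ten stay within 0.6 kcal/mol of that; a single barrier is another matter: its median move, 2.0 kcal/mol, is at least twice the gap's, 0.3 kcal/mol; these numbers are on the change of medium alone, not on how true the continuum model is.

This pair's own move of the gap, 0.7 kcal/mol, lies beyond the 0.6 kcal/mol that covers eight cases of ten; the pair's order, called in the gas phase, comes too close to call in the conductor-like model of acetonitrile.

How often such an estimate holds was counted on some computed cases of the class; for further cases it may hold less often.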